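`CCCC(C)(C)[C:3]#[CH:9].C[S:5][OH:4]`

The terminal alkyne carbon C9 carries one hydrogen, and its neighbour C3 is joined to a quaternary carbon bearing two methyl groups and a propyl chain. In the partner molecule, S5 bears a methyl group and O4, and O4 bears H4. The reaction as drawn is `CCCC(C)(C)[C:3]#[CH:9].C[S:5][OH:4]>>CCCC(C)(C)/[CH:3]=[CH:9]/[S@:5](C)=[O:4]`. As drawn, from left to right, this step is a syn addition of a sulfenic acid to an alkyne over five centres, giving the vinyl sulfoxide. Two bonds form, C3-H4 and C9-S5, and one breaks, O4-H4. The five atoms C3, C9, S5, O4 and H4 are the reacting centres. The quaternary carbon with its chain and the methyl group on S5 stand unchanged in the drawn product.

The forecaster reasoned that S5 would attack the more exposed end C9 and that the quaternary carbon would make attack at C3 unattractive. Negative charge should then build at C3 as the carbon-sulfur bond developed, and C3 would pull H4 from O4. The forecaster expected C9-S5 to change before C3-H4. The forecaster thought that the hydrogen transfer would still belong to the same cyclic motion, so the path should run in one stage. The forecaster expected a central transition state since the alkyne would have to distort while the carbon-sulfur bond would be incomplete. The loss of triple-bond character should cost energy, and the quaternary group should add to that cost.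

What follows is electronic energy at B3LYP-D3(BJ)/def2-SVP in the gas phase wherever nothing else is named, with each barrier counted from the complex of the two partners. The bond orders are of Wiberg's kind, in the IAO basis and the charges are IAO charges. The atoms to watch are H4, which passes from O4 to C3, and S5, which bonds to C9. 25% into the stretch of the path in which the bonds change, the electronic energy at B3LYP-D3(BJ)/def2-SVP in the gas phase stands at 15.0 kcal/mol above the complex of the two partners; C3-H4 is 1.77 Å long (bond order 0.12), C9-S5 is 2.58 Å long (0.16), O4-H4 is 1.01 Å long (0.74).

Where does the transition state lie? The transition state comes at 46% of the stretch of the path in which the bonds change. The blind forecast that the transition state would be central holds: judged by how far the bond changes have come at the transition state, 41% on average (under 40% early, over 60% late), the transition state is central; the per cent of the stretch says where it lies on the way, which is another measure. For the two bonds to H4, at the transition state, O4-H4 and C3-H4 are about equally far along. The climb to this saddle point comes out as a barrier in electronic energy above the complex of the two partners at ωB97M-V/def2-TZVP//B3LYP-D3(BJ)/def2-SVP in the gas phase that comes to 23.2 kcal/mol. Alongside it stands a barrier in electronic energy above the complex of the two partners at B3LYP-D3(BJ)/def2-SVP in the gas phase that comes to 20.0 kcal/mol. The blind forecast of 27.0 kcal/mol for the barrier in electronic energy above the complex of the two partners at B3LYP-D3(BJ)/def2-SVP in the gas phase lies 7.0 kcal/mol over the calculated value.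

Do the bonds change together or one after the other? Along the path O4-H4 and C3-H4 change together. As to the sequence involving the carbon-sulfur bond, the blind forecast that C9-S5 would change before C3-H4 along the path meets numbers that point both ways: the bond orders put C9-S5 slightly ahead at the point before the transition state and C3-H4 ahead at the point after it, though neither leads by enough on every measure for a firm call. Regarding the shape of the path, the forecast that the path would run in one stage holds: along the path the bonds change in one stage.

Attention returns to O4-H4. 76% into the stretch of the path in which the bonds change, the electronic energy at B3LYP-D3(BJ)/def2-SVP in the gas phase stands at 2.4 kcal/mol above the complex of the two partners; C3-H4 is 1.11 Å long (bond order 0.82), C9-S5 is 2.06 Å long (0.73), O4-H4 is 1.72 Å long (0.10). The point at 76% of that stretch is not the path's end: its energy stands 17.5 kcal/mol above the minimum at the product end of the path. Next comes a reaction energy in electronic energy between the minima at the two ends of the path at B3LYP-D3(BJ)/def2-SVP in the gas phase that comes to -15.1 kcal/mol. A basis as small as def2-SVP describes oxidised sulfur poorly. On the same geometries the more reliable ωB97M-V/def2-TZVP gives this step a reaction energy of -23.1 kcal/mol.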